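In `C1C[N+:2]([O-:7])=[CH:1]C1.CN(C)[C:8]#[N:6]>>CN(C)[C:8]1=[N:6][C@@H:1]2CCC[N:2]2[O:7]1`, you have two bonds to make, C1-N6 and O7-C8. The step drawn here, read from left to right, is a 1,3-dipolar cycloaddition of a nitrone to a nitrile. What are the two molecules? The nitrone is a five-membered ring built from N2, C1 and three methylene groups. C1 carries one hydrogen and a double bond to N2. N2 carries a formal positive charge and, outside the ring, O7, which carries a formal negative charge. The nitrile has a triple bond between C8 and N6. C8 bears a dimethylamino group, with two methyl groups on its nitrogen, and N6 bears nothing beyond that triple bond. Which atoms meet? Read the labels: the two ends of the nitrone, C1 and O7, meet the two ends of the triple bond, so C1 joins N6 and O7 joins C8. Does any bond break outright? None does, as drawn. What changes instead? C1-N2 drops to a single bond, and N6-C8, a triple bond on the left, is a double bond on the right. What is new in the product? A second five-membered ring, made of C1, N6, C8, O7 and N2, shares the C1-N2 bond with the old ring. C1 is now a stereocentre, N2 and O7 carry formal charges no longer, and C8 holds O7, N6 and the dimethylamino group. And at the saddle point? There the reacting atoms form a ring of five atoms. The geometries come from B3LYP-D3(BJ)/def2-SVP; the barriers, electronic energies in the gas phase, count from the separated molecules. This step's barrier reads 4.0 kcal/mol at B3LYP-D3(BJ)/def2-SVP and 9.2 kcal/mol at B3LYP-D3(BJ)/def2-TZVP, a move by +5.2 kcal/mol. The class's own record, 36 steps computed alike: a median move of +4.7 kcal/mol, eight of ten from +4.1 kcal/mol to +5.8 kcal/mol: this step lies inside that span. For a next step of this class computed alike: add the class's median to the barrier at B3LYP-D3(BJ)/def2-SVP and allow for 1.1 kcal/mol: in eight of ten or more of these steps the sum lay that near the barrier at B3LYP-D3(BJ)/def2-TZVP. This step's own sum, 8.7 kcal/mol, misses its barrier at B3LYP-D3(BJ)/def2-TZVP by 0.5 kcal/mol: within the allowance; taken as it is, the barrier at B3LYP-D3(BJ)/def2-SVP misses that at B3LYP-D3(BJ)/def2-TZVP by 5.2 kcal/mol; this step is one of the 36 steps counted.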